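What does one methyl group on the carbonyl carbon do to the double hydrogen transfer from an amine-borane?

Begin with the drawing, and take the hydrogen member as the model: `c1ccc([NH2+:9][BH3-:4])cc1.[CH2:7]=[O:6]>>c1ccc([NH:9][BH2:4])cc1.[CH3:7][OH:6]`. Nitrogen N9 carries H9 and the phenyl ring and is bonded to boron B4, which carries H4. In the partner, C7 is double-bonded to O6. In the hydrogen member C7 bears two hydrogens besides. The methyl member, `C[CH:7]=[O:6]`, has a methyl group in place of one of them. Read across the arrow and H4 passes from B4 to C7, while H9 passes from N9 to O6. Thus H4-C7 and H9-O6 form, and B4-H4 and H9-N9 break. The group that varies sits directly on C7, one of the atoms that receives a new bond.

The forecaster reasoned that a methyl group on C7 would donate into the carbonyl and leave that carbon less electrophilic. It reasoned that a less electrophilic carbon should give a higher barrier. The forecaster thought that even a small group beside the incoming hydrogen would cost something as well. The forecaster concluded that the hydrogen member should have the lower barrier, and it guessed a figure for the gap as well.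

Barriers are counted from the separated molecules; unless something else is named they are given in electronic energy, in the gas phase, at ωB97M-V/def2-TZVP//B3LYP-D3(BJ)/def2-SVP. The blind forecast that the hydrogen member would have the lower barrier holds: the barrier in electronic energy above the separated molecules at ωB97M-V/def2-TZVP//B3LYP-D3(BJ)/def2-SVP in the gas phase for the hydrogen member, 1.7 kcal/mol, is lower than that for the methyl member, 4.9 kcal/mol. As for the size of the gap, the blind forecast of 3.0 kcal/mol for the gap by which the hydrogen member would lie below the other, both barriers taken in electronic energy above the separated molecules at ωB97M-V/def2-TZVP//B3LYP-D3(BJ)/def2-SVP in the gas phase, came out 0.2 kcal/mol too small, which counts as a hit. Between the two members, the barrier in electronic energy above the separated molecules at ωB97M-V/def2-TZVP//B3LYP-D3(BJ)/def2-SVP in the gas phase of the methyl member lies 3.2 kcal/mol above that of the hydrogen member.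

Now look inside each transition state. By bond order is meant the Wiberg bond order in the IAO basis, by charge the IAO charge, at B3LYP-D3(BJ)/def2-SVP. The transition state is early in both members.

The group stands on C7. Next to ask about are H4-C7 and its partner B4-H4. At the transition state of the hydrogen member, B4-H4 and H4-C7 are about equally far along, and at the transition state of the methyl member, B4-H4 and H4-C7 are about equally far along.

Then come the two bonds to H9. H9-O6 and H9-N9 are about equally far along at the transition state of the hydrogen member, and at the transition state of the methyl member, H9-O6 and H9-N9 are about equally far along. In numbers, H9-N9 stands at 24% of its change in bond order at the transition state of the hydrogen member, and H9-N9 stands at 29% of its change in bond order at the transition state of the methyl member.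

Now set the two transfers against each other. At the transition state of the hydrogen member, H9-N9 is less advanced than H4-C7, and at the transition state of the methyl member, H4-C7 is further along than H9-N9.

Across the other reacting atoms and bonds, the two members are about the same in the share of its change in bond order that H9-O6 has made, the share of its change in bond order that H4-C7 has made, the share of its change in bond order that B4-H4 has made, the charge on H9, the charge on N9, the charge on B4, the charge on H4 and the charge on O6, all at the transition state. On C7, where the group sits, the charge on C7 at the transition state of the methyl member, 0.19 e, is more positive than that at the transition state of the hydrogen member, 0.06 e.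

At the end of the step, the reaction energy in electronic energy between the separate, relaxed molecules of the two sides at ωB97M-V/def2-TZVP//B3LYP-D3(BJ)/def2-SVP in the gas phase for the methyl member, -24.9 kcal/mol, is higher than that for the hydrogen member, -30.7 kcal/mol.

Last, on the geometry's own method, the barrier in electronic energy above the separated molecules at B3LYP-D3(BJ)/def2-SVP in the gas phase for the methyl member, -2.4 kcal/mol, is higher than that for the hydrogen member, -5.7 kcal/mol.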